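Question: for the ring opening of `C[C@H:9]1[CH2:4][O:7]CO1` to `[CH-]=[O+]COCC`, how high is the barrier at each of the levels applied to the optimised geometries, and how does the number move from one level to the next?

At the saddle point the reacting atoms C9, C4 and H4 form a ring of three atoms, and every drawn change lies in it or next to it. The labelled reactant is `C[C@@H:9]1OC[O:7][CH2:4]1`. In it C9 carries the methyl group and a ring oxygen, and it is bonded to C4. C4 is bonded to O7 and carries H4. The labelled product is `C[CH2:9]OC[O+:7]=[CH-:4]`. Reading one structure against the other gives the bonds that change. The bond C4-H4 breaks. The bond C9-H4 forms. The bond C9-C4 breaks, so the five-membered ring of the reactant opens to a chain. H4 thus passes from one carbon to its neighbour while the link between these two carbons is given up. In the product as drawn, C9 is part of an ethyl group on oxygen. C4 is left with one hydrogen and a formal negative charge, and O7 bears a formal positive charge. The bond C4-O7 is drawn single in the reactant and rises to a double bond in the product.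

Three things are open. How high is the climb to this saddle point? What does each further level give on the same set of optimised structures? What does the dispersion term contribute?

The convention comes before any energy: the level is B3LYP-D3(BJ)/def2-SVP in the gas phase and the energies are given in electronic energy, unless something else is named; a barrier is counted from the minimum at the reactant end of the path.

For the barriers the calculation gives the following: on the geometries optimised at B3LYP-D3(BJ)/def2-SVP, the saddle point's and those of the minima on both sides, the barrier in electronic energy above the minimum at the reactant end of the path in the gas phase comes to 80.5 kcal/mol at B3LYP/def2-SVP, 83.9 kcal/mol at ωB97M-V/def2-TZVP and 80.4 kcal/mol at B3LYP-D3(BJ)/def2-SVP.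

The reaction energies belong in a paragraph of their own. At the level of the geometries the calculation gives a reaction energy of 68.2 kcal/mol in electronic energy between the minima at the two ends of the path at B3LYP-D3(BJ)/def2-SVP in the gas phase. With the dispersion term left out it gives a reaction energy of 67.4 kcal/mol in electronic energy between the minima at the two ends of the path at B3LYP/def2-SVP//B3LYP-D3(BJ)/def2-SVP in the gas phase. The third level gives a reaction energy of 68.2 kcal/mol in electronic energy between the minima at the two ends of the path at ωB97M-V/def2-TZVP//B3LYP-D3(BJ)/def2-SVP in the gas phase.

Now the shifts of the barrier against the level of the geometries, in the same order. According to the calculation, at B3LYP-D3(BJ)/def2-SVP, in electronic energy, the D3(BJ) dispersion term moves the barrier, counted from the minimum at the reactant end of the path, by 0.2 kcal/mol, which counts as about the same. According to the calculation, going from B3LYP-D3(BJ)/def2-SVP to ωB97M-V/def2-TZVP//B3LYP-D3(BJ)/def2-SVP, in electronic energy in the gas phase, raises the barrier, counted from the minimum at the reactant end of the path, by 3.5 kcal/mol.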